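`C[CH:9]=[O:8].C=[C:3]=[C:7]=N`

Acetaldehyde and a short cumulated chain are the two partners here, the aldehyde carbon C9 carrying a methyl group and a hydrogen, the chain ending in a methylene group at one end and a nitrogen bearing one hydrogen at the other: `C[CH:9]=[O:8].C=[C:3]=[C:7]=N>>[H]/N=[C:7]1\[O:8][CH:9](C)[C:3]1=C`. A class here gathers steps in which the same bonds change; in this step a carbon-carbon bond forms, a carbon-oxygen bond forms, a carbon-carbon double bond becomes a single bond and a carbon-oxygen double bond becomes a single bond; its fellow members are steps that start from two molecules, from a public data set, recomputed here. The class takes in which changing bonds share an atom and leaves out all else in a structure; in size the members go up to 10 non-hydrogen atoms.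

In the aldehyde, C9 is double-bonded to O8, and O8 carries nothing else. In the chain, three double bonds run in a row: the methylene carbon to C3, C3 to C7, and C7 to the nitrogen. C3 and C7 carry no hydrogen, and each has two neighbours. The new bond C9-C3 joins the aldehyde carbon to the middle carbon of the chain, and the new bond O8-C7 joins the aldehyde oxygen to the carbon next to the nitrogen. C7-C3 drops to a single bond, and C9-O8 drops to a single bond. What is new in the product is a four-membered ring of three carbons and one oxygen. On this ring C9 bears the methyl group and the hydrogen, C3 bears an outward double bond to the methylene carbon, and C7 bears an outward double bond to the nitrogen.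

Geometries from B3LYP-D3(BJ)/def2-SVP; on them electronic energies in the gas phase, barriers from the separated molecules. At B3LYP-D3(BJ)/def2-SVP this step's barrier is 23.6 kcal/mol, at ωB97M-V/def2-TZVP 25.6 kcal/mol: a move by +2.0 kcal/mol. Its class, 193 steps computed alike, has a median of +1.0 kcal/mol for that change, with eight of ten from -0.5 kcal/mol to +3.1 kcal/mol: this step lies inside that span. A median move of +1.0 kcal/mol is less than the scatter around it: the allowance counts for more than the median; the barrier at ωB97M-V/def2-TZVP of a next step computed alike is estimated by its barrier at B3LYP-D3(BJ)/def2-SVP with the class's median added, give or take 2.1 kcal/mol: the sum lay that near in eight of ten or more of the steps counted. With nothing added this step's barriers at B3LYP-D3(BJ)/def2-SVP and at ωB97M-V/def2-TZVP lie 2.0 kcal/mol apart; once the median is added the distance is 1.0 kcal/mol (the sum: 24.6 kcal/mol): within the allowance. This step is one of the 193 steps counted.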